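Start with the drawings: the ylide `CC/[CH:7]=[N+:6](\C)[CH2-:4]` and the alkyne `CO[C:2]#[C:9]C`. In the ylide, N6 carries a methyl group and sits between two carbons. C7 holds one hydrogen and an ethyl group and is double-bonded to N6, which bears the formal positive charge. C4 is a methylene end with the formal negative charge, and N6 is its only heavy neighbour. In the alkyne, C2 and C9 share the triple bond; C2 bears the methoxy group and C9 a methyl group. Each molecule therefore has two unlike ends, so there are two ways to put them together.

Here is the fork. One option is the methoxy-bearing carbon at substituted carbon path, `CC/[CH:7]=[N+:6](\C)[CH2-:4].CO[C:2]#[C:9]C>>CC[C@@H:7]1[N:6](C)[CH2:4][C:9](C)=[C:2]1OC`: C7-C2 forms, C4-C9 forms, and the product is `CC[C@H]1C(OC)=C(C)CN1C`. The other is the methoxy-bearing carbon at unsubstituted carbon path, `CC/[CH:7]=[N+:6](\C)[CH2-:4].CO[C:2]#[C:9]C>>CC[C@H:7]1[N:6](C)[CH2:4][C:2](OC)=[C:9]1C`: C7-C9 forms, C4-C2 forms, and the product is `CC[C@@H:7]1[C:9](C)=[C:2](OC)[CH2:4][N:6]1C`. The product ring has five atoms on either route, with nitrogen in it and one carbon-carbon double bond. C7-N6 drops to a single bond on both routes, and C2-C9 ends up as that ring double bond. The two products differ in where the methoxy and methyl groups sit on the double bond.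

Now the forecast made from the structures alone. The forecaster reasoned that the pairing of the filled orbital of the ylide with the empty orbital of the alkyne should decide the direction. It reasoned that the alkyl group on C7 would push the largest orbital coefficient onto C4, and that C4 would be the more nucleophilic carbon. The oxygen lone pair was thought to polarise the triple bond and leave a partial positive charge and the larger coefficient on C2. The forecaster expected that matching C4 with C2 would give the better stabilisation, and that the methoxy-bearing carbon at unsubstituted carbon path would have the lower barrier.

Energies are given in electronic energy at ωB97M-V/def2-TZVP//B3LYP-D3(BJ)/def2-SVP in the gas phase and a barrier is counted from the separated molecules, unless something else is named. On the barriers: the blind forecast that the methoxy-bearing carbon at unsubstituted carbon path would have the lower barrier does not hold: the barrier in electronic energy above the separated molecules at ωB97M-V/def2-TZVP//B3LYP-D3(BJ)/def2-SVP in the gas phase on the methoxy-bearing carbon at substituted carbon path, -1.0 kcal/mol, and that on the methoxy-bearing carbon at unsubstituted carbon path, -0.9 kcal/mol, are about the same. Written as a gap, the barrier in electronic energy above the separated molecules at ωB97M-V/def2-TZVP//B3LYP-D3(BJ)/def2-SVP in the gas phase of the methoxy-bearing carbon at unsubstituted carbon path and that of the methoxy-bearing carbon at substituted carbon path lie 0.1 kcal/mol apart, which counts as about the same. The methoxy-bearing carbon at substituted carbon path and the methoxy-bearing carbon at unsubstituted carbon path lie too close to name a winner. For the two products, the reaction energy in electronic energy between the separate, relaxed molecules of the two sides at ωB97M-V/def2-TZVP//B3LYP-D3(BJ)/def2-SVP in the gas phase on the methoxy-bearing carbon at unsubstituted carbon path, -98.8 kcal/mol, is higher than that on the methoxy-bearing carbon at substituted carbon path, -99.9 kcal/mol.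

Next, the saddle points themselves, where on each path the reacting atoms form a ring of five atoms. The charges are IAO charges and the bond orders are of Wiberg's kind, in the IAO basis, at B3LYP-D3(BJ)/def2-SVP. The transition state is early in both paths. The two paths are about the same in the mean share of their change in bond order that the two forming bonds have made, the charge on C7 and the charge on C4, all at the transition state.

That leaves the balance between the two new bonds of each path as something to compare: the synchronicity at the transition state of the methoxy-bearing carbon at substituted carbon path, 0.93, is larger than that at the transition state of the methoxy-bearing carbon at unsubstituted carbon path, 0.85. Bond by bond, at the transition state of the methoxy-bearing carbon at substituted carbon path, C7-C2 and C4-C9 are about equally far along.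

Then the two alkyne carbons. The methoxy group stays on C2 and the methyl group on C9 whichever way the ring closes, so these two atoms can be compared directly across the fork. One saddle point has 0.08 e on C2 at the transition state of the methoxy-bearing carbon at substituted carbon path and -0.16 e on C9. Its rival has 0.09 e on C2 at the transition state of the methoxy-bearing carbon at unsubstituted carbon path and -0.18 e on C9.

One more look at the heights, with the functional used for the geometries. For the same two saddle points, the barrier in electronic energy above the separated molecules at B3LYP-D3(BJ)/def2-SVP in the gas phase on the methoxy-bearing carbon at substituted carbon path, -3.0 kcal/mol, and that on the methoxy-bearing carbon at unsubstituted carbon path, -2.5 kcal/mol, are about the same.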